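On seeing the structures, the forecaster thought of a three-membered carbon ring that should open while the hydroperoxy oxygen shifts from one ring carbon to its neighbour. The forecaster reasoned that the amino group would steady positive character growing on the carbon that the oxygen leaves. It reasoned that the hydroxyl group would support whatever character gathers on the carbon set loose from the ring, and that the imine nitrogen would help its carbon to accept the incoming oxygen. The forecaster expected the opening of the small ring and the conjugated chain of the product to make the step strongly downhill. It thought, even so, that breaking a carbon-carbon bond while moving an oxygen between carbons in one motion would be costly, and the barrier was guessed on those grounds. For the geometry, the forecaster pictured the oxygen bridging the two carbons with both contacts long, and it expected the breaking ring bond to be stretched but not severed. The forecaster judged that the downhill energy should pull the transition state toward the reactant, but that the joint reorganisation of the bonds would keep it central.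

The drawn structures fix what has to change. The reactant is `[H]/N=[C:7]1\[C@@H:3](O)[C@:6]1(N)[O:1]O`, a ring of the three carbons C7, C3 and C6, in which C7 carries the exocyclic imine, C3 a hydroxyl group, and C6 both the amino group and the hydroperoxy group through O1. The product is the open chain `[H]/N=[C:7]([O:1]O)\[C:6](N)=[CH:3]\O`. Between the two pictures C7-C3 breaks, C6-O1 breaks and C7-O1 forms, while C6-C3 rises to a double bond. The reacting atoms C7, C3, C6 and O1 form a ring of four atoms at the transition state.

The geometry of the saddle point comes next. There the calculation gives C7-C3 at 1.77 Å and C6-O1 at 2.37 Å and C7-O1 at 2.08 Å at the transition state. For the oxygen's two contacts, C6-O1 at the transition state, 2.37 Å, is longer than C7-O1, 2.08 Å. A note on terms is needed here: by bond order is meant the Wiberg bond order in the IAO basis, by charge the IAO charge, at B3LYP-D3(BJ)/def2-SVP on the data set's geometries. On the two breaking bonds the calculation finds that the bond order of C6-O1 at the transition state, 0.17, is smaller than that of C7-C3, 0.59. The calculation also gives C7-O1 with a bond order of 0.25 at the transition state and C6-C3 with a bond order of 1.14. On how far each bond has come: C6-O1 has made 85% of its change in bond order, C7-C3 has made 39% of its change in bond order, and C7-O1 has made 23% of its change in bond order. As a mean over these, the three forming and breaking bonds have made 49% of their change in bond order on average. The charges complete this picture: the calculation assigns a charge of -0.41 e on O1 and a charge of 0.15 e on C6.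

The question of height remains, and a convention must precede it: what follows is electronic energy at B3LYP-D3/TZVP in the gas phase wherever nothing else is named, with each barrier counted from the reactant as the data set optimised it on its own. The saddle point and the energies, at B3LYP-D3/TZVP, come from the RGD1 data set, which assigned the saddle point to this reaction with a trained classifier and reports no path followed from it at a DFT level; ours, on the data set's geometries, are the bond orders and charges, at B3LYP-D3(BJ)/def2-SVP. The data set lists this step in the opposite direction: the side told here as the reactant is the one that it lists as the product, and the barrier told here is counted from the data set's own energies of the saddle point and of that side. For the ring opening the calculation gives a barrier of 53.0 kcal/mol in electronic energy at B3LYP-D3/TZVP in the gas phase (above the reactant as the data set optimised it on its own). Between the two sides it gives a reaction energy of -36.8 kcal/mol in electronic energy at B3LYP-D3/TZVP in the gas phase (between the molecules of the two sides, each as the data set optimised it on its own). For the way back the calculation gives an 89.9 kcal/mol reverse barrier in electronic energy at B3LYP-D3/TZVP in the gas phase (above the product as the data set optimised it on its own).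

The verdicts can now be taken item by item. On the barrier: the blind forecast of 28.0 kcal/mol for the barrier in electronic energy at B3LYP-D3/TZVP in the gas phase (above the reactant as the data set optimised it on its own) came out 25.0 kcal/mol too low. On the breaking ring bond: the blind forecast of 1.95 Å for C7-C3 at the transition state came out 0.18 Å too long. On the new carbon-oxygen contact: the forecast of 2.05 Å for C7-O1 came out 0.03 Å too short, which counts as a hit. On the position of the transition state: the blind forecast that the transition state would be central holds: the transition state is central.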